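In `C[C@]1([N+](=O)[O-])C[C@H:6]2[CH:5]=[N:9][C@@H:4]1[N:3]=[N:7]2>>C[C@]1([N+](=O)[O-])C[CH:6]=[CH:5][N:9]=[CH:4]1.[N:7]#[N:3]` two bonds have to break, C6-N7 and N3-C4. Each of them ties one atom of a nitrogen pair to a ring carbon: N7 to C6 and N3 to C4.

As drawn, from left to right, this step is a retro-Diels-Alder loss of dinitrogen from the bicyclic adduct of an azine and an alkene.

What is the starting molecule? It is `C[C@]1([N+](=O)[O-])C[C@H:6]2[CH:5]=[N:9][C@@H:4]1[N:3]=[N:7]2`, a bicycle with C4 and C6 as its bridgehead carbons and three bridges of two atoms each between them. One bridge is the pair N3 and N7, joined by a double bond. The second is the pair C5 and N9, also joined by a double bond, with C5 bonded to C6 and N9 bonded to C4. The third runs from C6 through a methylene group to a quaternary carbon that is bonded to C4.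

What stands at the reacting atoms? C4 and C6 each carry one hydrogen. The quaternary carbon next to C4 bears a methyl group and a nitro group, and the nitro group is bonded to it through its nitrogen. C6 has the methylene group as its neighbour in that bridge, and this methylene carbon bears hydrogens alone. N3 and N7 carry no substituent at all: each is bonded to the other and to its bridgehead carbon.

What becomes of the nitrogen pair? With C6-N7 and N3-C4 broken, N3 and N7 are bonded to each other alone, and they leave as dinitrogen, `[N:7]#[N:3]`. N7-N3 rises to a triple bond.

What becomes of the remaining skeleton? C6-C5 rises to a double bond. N9-C5 drops to a single bond. C4-N9 rises to a double bond. The chain C6, C5, N9, C4 thus reads double, single, double as drawn in the product, and each of its three carbons keeps its one hydrogen.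

What ring is left? The product `C[C@@]1([N+](=O)[O-])[CH:4]=[N:9][CH:5]=[CH:6]C1` has a single ring of six atoms, five of carbon and one of nitrogen. The methyl and nitro groups stay on their carbon, and the methylene group still links that carbon to C6.

How far a bond has come means the share that it has made of its change in Wiberg bond order between the path's two ends; energies are electronic, at B3LYP-D3(BJ)/def2-SVP, in the gas phase, counted from the minimum at the reactant end of the path. The step has a barrier of 7.3 kcal/mol and a reaction energy of -34.2 kcal/mol. At the saddle point C6-N7 measures 1.85 Å (bond order 0.56) and N3-C4 measures 1.80 Å (bond order 0.59).

On the mean the two breaking bonds have come 38% of their way at the saddle point; the 376 steps of its class computed alike show a median of 39%, eight of ten between 36% and 42%: this step lies inside that span. Of these steps the half with a reaction energy of -35.3 kcal/mol or under has its saddle points at a median of 38%, the other half at 39%: within a point of each other: in this class the two halves do not part; this step is of the less downhill half. Taken class by class, 167 classes computed alike: the classes' saddle points lie at a median of 26% in the third with the most downhill median reaction energies (-107.9 kcal/mol to -35.0 kcal/mol), 39% in the middle third, 51% in the third at the uphill end (-7.8 kcal/mol to +38.4 kcal/mol); this step's class, at -35.3 kcal/mol, belongs to the first third; for related steps textbooks know this direction, the more downhill the earlier the saddle point, as the Hammond postulate. Within 3 points of the median of this step's class: there lie eight of ten or more of its steps, and so much a next step of the class has to allow for.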